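Straight off the drawing, `C[n:1]1[n:7][n:2][c:6](-c2ccc(-c3ccccn3)o2)[n:4]1>>C[N-:1][N+:4]#[C:6]c1ccc(-c2ccccn2)o1.[N:7]#[N:2]`: a methyl group sits on N1, and C6 carries a furan ring, joined through a ring carbon next to the furan oxygen. The furan's other carbon next to that oxygen bears a pyridine ring, attached through the carbon next to the pyridine nitrogen. Note to self: the reactant is a tetrazole, a five-membered ring of four nitrogens and one carbon, and the order round it is N1, N7, N2, C6, N4. N1 has N7 and N4 as ring neighbours, which puts the methyl group right on one end of a bond that goes. C6 has N2 and N4 as neighbours, which puts the furan ring on one end of the other bond that goes. In this step C6-N2 breaks and N1-N7 breaks, and the N7 and N2 pair leaves the ring as dinitrogen, a separate molecule with a triple bond between those two atoms. New in the other product: the ring is gone, leaving an open chain in which C6 and N4 are joined by a triple bond, N4 bears a formal positive charge and N1 bears a formal negative charge.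

The numbers of 48 reactions of our own computing, each, as drawn, a loss of dinitrogen from a 2-substituted tetrazole to a nitrile imine, stand together on a card (a summary in numbers, counted over reactions of one class) of this reaction's class; all of them start from a 2-methyltetrazole whose position 5 bears a furan-2-yl ring with a group at its own position 5. Electronic energies throughout, at ωB97M-V/def2-TZVP//B3LYP-D3(BJ)/def2-SVP in the gas phase; barriers are measured from the minimum at the reactant end of the path. The card's barriers: median 51.4 kcal/mol; eight in ten from 50.6 kcal/mol to 52.1 kcal/mol. On its own members, one left out at a time, the card's estimate errs by 0.5 kcal/mol on the mean and stays within two kcal/mol for 100% of them. For this reaction, left out of the count, the card says 51.4 kcal/mol. 51.4 kcal/mol is the barrier from this reaction's own calculation. This reaction's barrier falls inside the span of eight of ten of the card's barriers. The estimate came out exactly right, to the tenth; the card's mean error is 0.5 kcal/mol. At the saddle point, the card has C6-N2 between 1.80 Å and 1.81 Å in eight of ten reactions and estimates 1.81 Å; calculated: 1.81 Å; the card has N1-N7 between 2.07 Å and 2.13 Å in eight of ten reactions and estimates 2.10 Å; calculated: 2.11 Å.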